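Picture what the forecaster had on the desk: the two drawn structures, the bonds that change, and the question. It had no energy and no geometry from any calculation. You are in the same position for a moment, so look with me.

The reactant is `CC[C@@H:9](C)[NH:7][CH:5]=[O:4]`, the product `[H]/[N:7]=[CH:5]/[O:4][C@H:9](C)CC`. What has to happen? C9, the carbon that bears a methyl and an ethyl group, is bonded to N7 at the start and to O4 at the end. C9-N7 breaks and C9-O4 forms. Within the formyl unit, N7-C5 rises to a double bond and C5-O4 drops to a single bond. The reacting atoms C9, N7, C5 and O4 make a ring of four atoms at the saddle point.

How did the forecaster reason from there? It pictured C9 sliding across the unit of nitrogen, carbon and oxygen. It expected C9 to pass a point where its distances to N7 and O4 would be roughly equal. The forecaster judged such a shift to be costly, since C9 would have to keep partial bonding to two atoms while its own bonding would be disrupted. The forecaster reasoned that the methyl and ethyl groups could steady positive charge building on C9, so that the cost should be eased somewhat. It expected both partial bonds to be long, and it guessed the breaking one would be a little longer than the forming one. The forecaster thought that C9 would have to travel some way, so the transition state should not come early. The forecaster reasoned that both bonds would be equally stretched, and it concluded that the transition state would be central.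

Now to the calculation, geometry before energy. At the start it gives C9-N7 measuring 1.46 Å at the reactant end of the path. The saddle point shows lengths of 2.27 Å for C9-O4 and 2.28 Å for C9-N7 at the transition state. How much bonding does C9 keep there? A word on terms: by bond order is meant the Wiberg bond order in the IAO basis, by charge the IAO charge, at B3LYP-D3(BJ)/def2-SVP. The calculation gives a C9-O4 bond order of 0.31 at the transition state and a C9-N7 bond order of 0.31. What of the charge on the migrating carbon? The calculation puts 0.01 e on C9 at the reactant end of the path and then 0.12 e on C9 at the transition state. As for the timing, along the path the bonds change in one stage, and on average the two forming and breaking bonds stand at 51% of their change in bond order at the transition state.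

How high is the climb? One convention: what follows is electronic energy at ωB97M-V/def2-TZVP on geometries from B3LYP-D3(BJ)/def2-SVP in the gas phase wherever nothing else is named, with each barrier counted from the minimum at the reactant end of the path. The calculation gives a barrier of 69.9 kcal/mol in electronic energy above the minimum at the reactant end of the path at ωB97M-V/def2-TZVP//B3LYP-D3(BJ)/def2-SVP in the gas phase.

Now go through the guesses one at a time. On the energy, the blind forecast of 62.0 kcal/mol for the barrier in electronic energy above the minimum at the reactant end of the path at ωB97M-V/def2-TZVP//B3LYP-D3(BJ)/def2-SVP in the gas phase came out 7.9 kcal/mol too low. On the forming bond, the blind forecast of 2.00 Å for C9-O4 at the transition state came out 0.27 Å too short. On the breaking bond, the forecast of 2.05 Å for C9-N7 came out 0.23 Å too short. On where the saddle point lies along the path, the blind forecast that the transition state would be central holds: this is a central transition state.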